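Faced with `C[C:1]#[N+:4][S-:9].CC[C:8](C=O)=[CH2:2]>>CC[C@@:8]1(C=O)[C:1](C)=[N:4][S:9][CH2:2]1`, the forecaster thought of a linear dipole adding across a carbon-carbon double bond. As drawn, from left to right, this step is a 1,3-dipolar cycloaddition of a nitrile sulfide to an alkene. Partner A is `C[C:1]#[N+:4][S-:9]`, which bears C1, N4 and S9, and partner B is `[CH2:2]=[C:8](C=O)CC`, which bears C2 and C8.

What can be read from the drawing alone? C1 carries a methyl group and is triply bonded to N4, and N4 is bonded to S9. N4 bears a formal positive charge and S9 a formal negative one. C8 carries an ethyl group and a formyl group, and it is doubly bonded to the terminal methylene carbon C2. In the product C1 is joined to C8 and S9 is joined to C2, so a five-membered ring closes over C8, C1, N4, S9 and C2. C1-C8 and S9-C2 are the new bonds. C8-C2 drops to a single bond, and C1-N4 drops to a double bond.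

None of that says how long the new bonds are at the saddle point, or what it costs to get there. The forecaster had only structures to reason from. It reasoned that the sulfur end should be the softer and more nucleophilic terminus of the dipole. It also reasoned that the aldehyde should make C2 the electron-poor end of the alkene. To the forecaster, sulfur and C2 were the natural pair. The forecaster expected the bond at the carbon bearing the ethyl and formyl groups to stay the longer of the two. It assumed that carbon-sulfur bonds are intrinsically long and judged S9-C2 with that in mind. On the cost, the forecaster thought of the dipole as reactive and high in energy. It reasoned that two strong sigma bonds should be gained for a pi bond and part of a triple bond. The forecaster expected a strongly exothermic step from that exchange, and it expected conjugation of the formyl group to help. It concluded that the transition state should be early, with both forming bonds still long.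

Is this one event or several? In the calculation the path has a single stage, and its transition state has a single imaginary frequency of 343i cm-1.

How long is the carbon-carbon contact at that point? The optimised structure has C1-C8 measuring 2.34 Å at the transition state. The forecast of 2.45 Å for C1-C8 was 0.11 Å too long, which counts as a hit. For scale, the ring carries C1-C8 measuring 1.56 Å at the product end of the path.

And the contact to sulfur? The computed saddle point has S9-C2 measuring 2.47 Å at the transition state. The forecast of 2.35 Å for S9-C2 was 0.12 Å too short, which counts as a hit. For scale, the ring carries S9-C2 measuring 1.85 Å at the product end of the path. The forecaster's guess that C1-C8 would stay the longer forming bond does not hold: at the transition state it is shorter than S9-C2.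

Lengths alone leave open how much bonding exists at that geometry, so a second measure is needed. The charges are IAO charges and the bond orders are of Wiberg's kind, in the IAO basis, at B3LYP-D3(BJ)/def2-SVP. The new contacts show C1-C8 with a bond order of 0.24 at the transition state and S9-C2 with a bond order of 0.40. The two old bonds show C1-N4 with a bond order of 2.20 and C8-C2 with a bond order of 1.47.

How far has each new bond come on its way? C1-C8 has covered 25% of the way to its product bond order, and S9-C2 has covered 39% of the way to its product bond order. On average the two forming bonds stand at 32% of their change in bond order, and the pair shows a synchronicity of 0.79 at the transition state. The blind forecast that the transition state would be early holds: the transition state is early.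

Does charge pass between the molecules by then? Partner A has given up 0.15 e of charge at the transition state, and partner B has taken up 0.15 e of charge at the transition state.

That leaves the cost. Unless something else is named, an energy here is an electronic energy at ωB97M-V/def2-TZVP on geometries from B3LYP-D3(BJ)/def2-SVP in the gas phase, and a barrier is counted from the complex of the two partners. What does each partner pay to take up its shape at the saddle point? The electronic distortion energy of partner B at B3LYP-D3(BJ)/def2-SVP in the gas phase, 7.4 kcal/mol, is smaller than that of partner A, 16.1 kcal/mol. Against that distortion stands an electronic interaction energy of -23.7 kcal/mol between the two distorted partners at the transition state at B3LYP-D3(BJ)/def2-SVP in the gas phase.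

What does the finished ring give back? The step as a whole comes with a -37.7 kcal/mol reaction energy in electronic energy between the minima at the two ends of the path at ωB97M-V/def2-TZVP//B3LYP-D3(BJ)/def2-SVP in the gas phase.

And how high is the climb itself? The calculation arrives at an 11.2 kcal/mol barrier in electronic energy above the complex of the two partners at ωB97M-V/def2-TZVP//B3LYP-D3(BJ)/def2-SVP in the gas phase. The blind forecast of 13.0 kcal/mol for the barrier in electronic energy above the complex of the two partners at ωB97M-V/def2-TZVP//B3LYP-D3(BJ)/def2-SVP in the gas phase was 1.8 kcal/mol too high, which counts as a hit.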